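The forecaster reasoned that the two cyano groups on the alkene would lower its empty orbital strongly. Let us put the reaction on the board and follow that thought from the drawing. We write the whole step out: `C[N-:2][N+:4]#[C:6]c1ccc(F)cc1.N#C/[CH:7]=[CH:5]\C#N>>C[N:2]1[N:4]=[C:6](c2ccc(F)cc2)[C@@H:7](C#N)[C@H:5]1C#N`.

As drawn, from left to right, this step is a 1,3-dipolar cycloaddition of a nitrile imine to an alkene.

Partner A is `C[N-:2][N+:4]#[C:6]c1ccc(F)cc1`, which bears N2, N4 and C6, and partner B is `N#C/[CH:7]=[CH:5]\C#N`, which bears C5 and C7.

Let us walk along the drawing. On partner A a methyl group sits on N2, N4 stands in the middle, and C6 carries the fluorophenyl ring. On partner B the two carbons C5 and C7 each carry one cyano group, and the two cyano groups are drawn cis on the double bond. In the product C6-C7 and N2-C5 are the two new bonds, and a ring of five atoms closes through N2, N4, C6, C7 and C5. The triple bond C6-N4 drops to a double bond, and C7-C5 drops to a single bond.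

The forecaster reasoned that the filled orbital of partner A would meet the empty orbital of partner B. It thought that this filled orbital should have its larger lobe on C6. The forecaster expected C6-C7 to be noticeably shorter than N2-C5 at the transition state. The forecaster reasoned that such a favourable match should ease the barrier. It concluded that long forming bonds and a still intact alkene should place the transition state early on the path.

Now we fill the other side of the board from the calculation. First the geometry, then the electrons, then the energies; we keep that order as we go. The structure we want carries a single imaginary frequency of 283i cm-1. Let us take the forming bonds one at a time, starting at the carbon end of the ring. The optimised structure has C6-C7 at 2.28 Å at the transition state. The forecast of 2.20 Å for C6-C7 is 0.08 Å shorter than the calculated value and counts as a hit. We move across to the nitrogen end of the ring and read N2-C5 at 2.36 Å. The forecast of 2.50 Å for N2-C5 is 0.14 Å longer than the calculated value and counts as a hit. For scale, the finished ring carries C6-C7 at 1.54 Å at the product end of the path and N2-C5 at 1.47 Å.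

Let us watch the atoms move over the saddle point. C6-C7 makes up 61% of the stretching of the two forming bonds in the imaginary mode, and N2-C5 makes up 39% of the stretching of the two forming bonds in the imaginary mode.

Lengths are one ruler, and we want a second one. For that second ruler, by bond order is meant the Wiberg bond order in the IAO basis, by charge the IAO charge, at B3LYP-D3(BJ)/def2-SVP. We read C6-C7 with a bond order of 0.27 at the transition state and N2-C5 with a bond order of 0.24. The bonds drawn in the partners show C6-N4 with a bond order of 2.02, C7-C5 with a bond order of 1.49 and N2-N4 with a bond order of 1.47. How far have the forming bonds come? C6-C7 has made 25% of its change in bond order, and N2-C5 has made 20% of its change in bond order. On average the two forming bonds stand at 22% of their change in bond order, with a synchronicity of 0.90 at the transition state. The blind forecast that the transition state would be early holds: the saddle point is early. Along the path the bonds change in one stage.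

We write the frontier orbitals on the board. The gap from the HOMO of partner A to the LUMO of partner B at B3LYP-D3(BJ)/def2-SVP, 2.8 eV, is smaller than the gap from the HOMO of partner B to the LUMO of partner A at B3LYP-D3(BJ)/def2-SVP, 7.0 eV. Then we ask what crosses between the two molecules at the saddle point. Partner A has given up 0.22 e of charge at the transition state, and partner B has taken up 0.22 e of charge at the transition state.

Now we come to energies, and we fix our terms at the top of the board: barriers are counted from the complex of the two partners; unless something else is named they are given in free energy (low modes after Grimme, 1 M), in the gas phase, at ωB97M-V/def2-TZVP//B3LYP-D3(BJ)/def2-SVP. Bending each molecule into its saddle-point shape has a price. The electronic distortion energy of partner A at B3LYP-D3(BJ)/def2-SVP in the gas phase, 9.4 kcal/mol, is larger than that of partner B, 4.6 kcal/mol. Against that price we write an electronic interaction energy of -22.5 kcal/mol between the two distorted partners at the transition state at B3LYP-D3(BJ)/def2-SVP in the gas phase. The step as a whole comes with a reaction energy in free energy (low modes after Grimme, 1 M) between the minima at the two ends of the path at ωB97M-V/def2-TZVP//B3LYP-D3(BJ)/def2-SVP in the gas phase that comes to -52.6 kcal/mol. That leaves the height of the pass. The climb to the saddle point comes out as a 5.4 kcal/mol barrier in free energy (low modes after Grimme, 1 M) above the complex of the two partners at ωB97M-V/def2-TZVP//B3LYP-D3(BJ)/def2-SVP in the gas phase. The blind forecast of 17.0 kcal/mol for the barrier in free energy (low modes after Grimme, 1 M) above the complex of the two partners at ωB97M-V/def2-TZVP//B3LYP-D3(BJ)/def2-SVP in the gas phase lies 11.6 kcal/mol over the calculated value.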